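`C[BH-:3](C)[O+:2]=[CH:9]Cc1cccc(Cl)c1`

Two methyl groups and the hydrogen H3 sit on the boron atom B3 of the left-hand structure in `C[BH-:3](C)[O+:2]=[CH:9]Cc1cccc(Cl)c1>>C[B:3](C)[O:2][CH2:9]Cc1cccc(Cl)c1`. B3 has O2 as its fourth substituent and carries a negative formal charge. O2 carries a positive formal charge and is doubly bonded to C9. C9 bears one hydrogen and a methylene group, and that methylene group links C9 to a benzene ring with a chlorine atom in the meta position. The molecule is the adduct of dimethylborane with an arylacetaldehyde, in which the aldehyde oxygen O2 is bonded to the boron atom and C9 is the former formyl carbon. In the step drawn, H3 moves from B3 to C9: the B3-H3 bond breaks, the H3-C9 bond forms, and C9-O2 drops to a single bond. The product is a neutral dimethylborinic ester, with H3 as the new hydrogen on C9, which now bears two hydrogens and a single bond to O2. B3 now bears three substituents, and no formal charge stands on B3 or O2. A card (the numbers of one class's reactions, counted together) of this reaction's class rests on 44 reactions that we have computed ourselves; each is, as drawn, a hydride shift from boron to carbon in the Lewis adduct of a borane and a carbonyl compound; all of them start from the adduct of an aldehyde whose formyl group stands on a CH2 group, and borane or dimethylborane, and have their barrier counted from that adduct, not from the free reactants. Electronic energies throughout, at ωB97M-V/def2-TZVP//B3LYP-D3(BJ)/def2-SVP in the gas phase; barriers are measured from the minimum at the reactant end of the path. With 12.6 kcal/mol as their median, eight of ten of the card's barriers fall between 9.7 kcal/mol and 14.0 kcal/mol. The card's test on itself: each member is left out in turn and given the median of the others; the mean absolute error is 1.6 kcal/mol, and 73% of the estimates lie within two kcal/mol. For this reaction the estimate, the median of the other members, is 12.6 kcal/mol. 9.9 kcal/mol is the barrier from this reaction's own calculation. That lies inside the span of the card's middle eight tenths. The estimate came out 2.7 kcal/mol too high, a miss larger than the card's mean error of 1.6 kcal/mol. At the saddle point, in eight of ten of the card's reactions H3-C9 measures between 1.92 Å and 2.12 Å; the card's estimate is 2.05 Å, the calculated length 1.92 Å; in eight of ten of the card's reactions B3-H3 measures between 1.24 Å and 1.26 Å; the card's estimate is 1.25 Å, the calculated length 1.25 Å.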